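Question: how far along its path does the saddle point of this step lie, and how does that position stand among the steps of its class?

The ring of atoms in which the bonds change comes into view in the reaction as drawn: `COC(=O)[CH:1]=[N+:6]=[N-:5].C[C:2]([N+](=O)[O-])=[CH2:3]>>COC(=O)[C@H:1]1[N:6]=[N:5][CH2:3][C@@:2]1(C)[N+](=O)[O-]`. The step drawn here, read from left to right, is a 1,3-dipolar cycloaddition of a diazo compound to an alkene. At the saddle point the reacting atoms C1, N6, N5, C3 and C2 form a ring of five atoms.

The diazo compound `COC(=O)[CH:1]=[N+:6]=[N-:5]` is methyl diazoacetate. Its carbon C1 carries one hydrogen and a methyl ester group, and the carbonyl carbon of that group is bonded directly to C1. C1 is doubly bonded to N6, which carries the positive formal charge, and N6 is doubly bonded to the terminal N5, which carries the negative formal charge. N5 and N6 bear no further group.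

The alkene `[CH2:3]=[C:2](C)[N+](=O)[O-]` has its double bond between C2 and C3. C2 carries a methyl group and a nitro group, the latter attached through its nitrogen. C3 is a methylene end with two hydrogens and no other group.

The product `COC(=O)[C@H:1]1[N:6]=[N:5][CH2:3][C@@:2]1(C)[N+](=O)[O-]` contains a ring of five atoms. Read around that ring, the atoms run C1, N6, N5, C3, C2 and back to C1.

Two bonds form. C1-C2 is the new bond between the carbon with the ester group and the carbon with the methyl and nitro groups. N5-C3 is the new bond between the terminal nitrogen and the methylene end. C1-N6 drops to a single bond. C2-C3 drops to a single bond. N6-N5 is drawn double in the diazo compound and double in the product. No bond breaks as drawn.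

In the product, C1 still holds its hydrogen and the ester group, and it is drawn as a stereocentre. C2, also drawn as a stereocentre, is bonded to C1, C3, the methyl group and the nitro group. The two carbons that bear these groups are thus ring neighbours, and the methylene carbon C3 stands between C2 and N5.

Counted from the complex of the two partners, the energies are electronic, at B3LYP-D3(BJ)/def2-SVP in the gas phase; how far a bond has come is measured by the share made of its change in Wiberg bond order from end to end of the path. 21.7 kcal/mol is the barrier, -15.3 kcal/mol the reaction energy. At the saddle point C1-C2 measures 2.26 Å (bond order 0.34) and N5-C3 measures 2.07 Å (bond order 0.42). The 657 steps of its class, computed alike, have a median of 34% for how far the two forming bonds have come at the saddle point, and eight of ten lie between 27% and 39%; here it is 38% on the mean: this step lies at the upper edge of that span, within a point of its end. Halved at the median of their reaction energies, -23.3 kcal/mol, these steps show a median of 32% at the saddle points of the more downhill half and of 37% in the other half: in this class the bonds have come less far at the saddle points of the more downhill steps; this step is of the less downhill half. Its class beside two others computed alike, in the order of their median reaction energies; each gives that median and the median of how far the bonds have come at the saddle points: a 1,3-dipolar cycloaddition of a nitrile oxide to an alkene, 1,461 steps: -34.6 kcal/mol, 26%; this step's class, 657 steps: -23.3 kcal/mol, 34%; a loss of dinitrogen from a 2,5-disubstituted tetrazole to a nitrile imine, 74 steps: +20.4 kcal/mol, 68%. Within 7 points of the median of this step's class: there lie eight of ten or more of its steps, and so much a next step of the class has to allow for; less far the more downhill that next step is. For steps of this kind the more reliable ωB97M-V/def2-TZVP puts the reaction energy about 8 kcal/mol lower than B3LYP-D3(BJ)/def2-SVP does, which would make it about -23 kcal/mol for this step. At ωB97M-V/def2-TZVP the median reaction energy for this step's class would be about -31 kcal/mol in place of -23.3 kcal/mol. At ωB97M-V/def2-TZVP the median reaction energy for the 1,3-dipolar cycloaddition of a nitrile oxide to an alkene would be about -45 kcal/mol in place of -34.6 kcal/mol.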